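The bonds to be made in `N#C/[CH:6]=[CH:4]/[CH:9]=[CH2:1].O=C(C(F)(F)F)[CH:8]=[CH2:2]>>N#C[C@@H:6]1[CH:4]=[CH:9][CH2:1][C@H:8](C(=O)C(F)(F)F)[CH2:2]1` are C1-C8 and C6-C2, and none is broken outright. The step drawn here, read from left to right, is a Diels-Alder reaction. One reactant, `[CH2:1]=[CH:9]/[CH:4]=[CH:6]/C#N`, is an open chain of four carbons running C1, C9, C4, C6, with the double bonds C1-C9 and C4-C6 joined through the single bond C9-C4. C1 is a methylene end, and C6 carries the cyano group. The other reactant, `[CH2:2]=[CH:8]C(=O)C(F)(F)F`, has one carbon-carbon double bond, C8-C2. C2 is a methylene end, and C8 carries the trifluoroacetyl group, a ketone carbonyl bearing a trifluoromethyl group. The new bond C1-C8 joins a methylene end to the carbon with the ketone, and the new bond C6-C2 joins the carbon with the cyano group to the other methylene end. C1-C9, C4-C6 and C8-C2 each drops to a single bond, and C9-C4 rises to a double bond. The product is `N#C[C@@H:6]1[CH:4]=[CH:9][CH2:1][C@H:8](C(=O)C(F)(F)F)[CH2:2]1`, a six-membered carbon ring with one carbon-carbon double bond. In it, C1 and C2 are methylene carbons, and C2 stands between C6 and C8. C6 and C8 each bear one hydrogen and are drawn as stereocentres. The energies are electronic, in the gas phase; one set of geometries, optimised at B3LYP-D3(BJ)/def2-SVP, serves both levels; reaction energies are differences between the separate, relaxed molecules of the two sides. This step's reaction energy reads -32.0 kcal/mol at B3LYP/def2-SVP and -40.1 kcal/mol at B3LYP-D3(BJ)/def2-SVP; the shift is -8.1 kcal/mol. For this class (4,069 counted steps), the shift has its median at -9.3 kcal/mol; -11.3 kcal/mol to -7.7 kcal/mol holds eight of ten; this step is among those counted and lies inside that span. For a further step of this class, take 9.3 kcal/mol off the value at B3LYP/def2-SVP, and the result estimates its reaction energy at B3LYP-D3(BJ)/def2-SVP, with a margin of 2.0 kcal/mol, that span's farthest reach from its median; the margin is on the shift between the two levels alone, not on how accurate either level is. On this step: -32.0 kcal/mol less 9.3 kcal/mol gives -41.3 kcal/mol; the calculation at B3LYP-D3(BJ)/def2-SVP has -40.1 kcal/mol, a gap of 1.2 kcal/mol, inside the margin.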